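In `C[C:9](O)=[O:5].N=[C:6](N)[NH2:1]>>[H]/N=[C:6](\N)[O:5][C:9](C)(O)[NH2:1]` the bonds to be made are C9-N1 and O5-C6, and the bond to be broken is C6-N1. Its class: steps of two public data sets, computed anew, in which bonds between the same elements form, break and change their order in the same pattern.

The two reactants are acetic acid, `C[C:9](=[O:5])O`, and guanidine, `N=[C:6](N)[NH2:1]`. In acetic acid the reacting carbon is C9, the carboxyl carbon, which carries the methyl group, a hydroxyl group and the doubly bonded oxygen O5. In guanidine the reacting carbon is C6, the central carbon, which carries three nitrogens: N1 of one amino group, the nitrogen of a second amino group, and the nitrogen of an imino group. N1 is the one reacting nitrogen of the three, and it keeps both of its hydrogens as drawn. No hydrogen changes place between the two sides of the drawn reaction.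

Four atoms take part in the bond changes: C9, O5, C6 and N1. At the saddle point these reacting atoms form a ring of four atoms, in the sequence C9, N1, C6, O5. The new C9-N1 bond joins the amino nitrogen to the carboxyl carbon, and the C6-N1 bond is lost. The new O5-C6 bond joins the former carbonyl oxygen to the guanidine carbon, and C9-O5 drops to a single bond.

The product is one molecule, `[H]/N=[C:6](\N)[O:5][C:9](C)([NH2:1])O`. In it O5 bridges C6 and C9; C9 bears the methyl group, the hydroxyl group and the amino group of N1, and C6 bears the imino group and the remaining amino group.

On geometries from B3LYP-D3(BJ)/def2-SVP throughout: electronic energies in the gas phase, with barriers from the separated molecules. From M06-2X/def2-TZVP to ωB97M-V/def2-TZVP this step's barrier goes from 49.3 kcal/mol to 48.6 kcal/mol: by -0.7 kcal/mol. In its class, 121 steps computed alike, the same change comes to -1.0 kcal/mol in the median and to between -2.4 kcal/mol and -0.1 kcal/mol in eight of ten: this step lies inside that span. In eight of ten or more of these steps the class's median, added to the barrier at M06-2X/def2-TZVP, gave the barrier at ωB97M-V/def2-TZVP to within 1.4 kcal/mol: on a next step of the class computed alike allow for that much. This step's own sum, 48.3 kcal/mol, misses its barrier at ωB97M-V/def2-TZVP by 0.3 kcal/mol: within the allowance; without the median added the miss is 0.7 kcal/mol; this step is itself among the 121 steps counted.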